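What sits on and next to the atoms that have to move? The reaction as drawn is `COC(=O)[C:1]1=[C:3](C2CCC2)[CH2:7][N:2]=[N:8][CH2:9]1>>COC(=O)[C:1]([C:3](C1CCC1)=[CH2:7])=[CH2:9].[N:2]#[N:8]`. The ring of the reactant has six members. C1 carries the ester group and C3 carries the cyclobutyl group. C7 and C9 are the two methylene ends, and they hold the nitrogen pair N2 and N8 in the ring.

The step drawn here, read from left to right, is a retro-Diels-Alder loss of dinitrogen from a 3,6-dihydropyridazine to a diene.

What must change for that to happen? C7-N2 breaks, and C9-N8 breaks. C7-C3 rises to a double bond, and C1-C9 rises to a double bond. C3-C1 drops to a single bond, and the nitrogen pair leaves as dinitrogen.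

What should the structures alone lead a reader to expect? The forecaster judged that the ester group and the cyclobutyl group would matter only mildly. It argued that neither group should break the symmetry of the cleavage. The forecaster expected a nearly synchronous path. It reasoned that dinitrogen would be a very good leaving fragment. The forecaster assumed that the azo linkage would stand partway toward the triple bond already. On the energy of the whole step, the forecaster reasoned that the step should run strongly downhill. It argued that a nitrogen-nitrogen triple bond and two carbon-carbon pi bonds in a conjugated diene would more than repay two carbon-nitrogen single bonds and a nitrogen-nitrogen double bond.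

How high is the barrier, then, and what exactly is being counted? Energies are given in electronic energy at ωB97M-V/def2-TZVP//B3LYP-D3(BJ)/def2-SVP in the gas phase, unless something else is named, and a barrier is counted from the reactant at its lowest located minimum. The calculation gives a 14.5 kcal/mol barrier in electronic energy above the reactant at its lowest located minimum at ωB97M-V/def2-TZVP//B3LYP-D3(BJ)/def2-SVP in the gas phase. The blind forecast of 27.0 kcal/mol for the barrier in electronic energy above the reactant at its lowest located minimum at ωB97M-V/def2-TZVP//B3LYP-D3(BJ)/def2-SVP in the gas phase came out 12.5 kcal/mol too high.

A sceptic next asks about the starting point of the count. The minimum at the reactant end of the path is a zero of its own, and from there the climb comes to a 14.5 kcal/mol barrier in electronic energy above the minimum at the reactant end of the path at ωB97M-V/def2-TZVP//B3LYP-D3(BJ)/def2-SVP in the gas phase.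

Does the answer depend on the method applied to those same structures? With the saddle point and the minima on both sides kept as optimised at B3LYP-D3(BJ)/def2-SVP, the barrier in electronic energy above the reactant at its lowest located minimum in the gas phase comes to 11.4 kcal/mol at B3LYP-D3(BJ)/def2-SVP, 9.9 kcal/mol at B3LYP-D3(BJ)/def2-TZVP, 13.6 kcal/mol at M06-2X/6-31G(d), 14.3 kcal/mol at PBE0-D3(BJ)/def2-TZVP and 14.5 kcal/mol at ωB97M-V/def2-TZVP. What does each change do against the level of the geometry? Going from B3LYP-D3(BJ)/def2-SVP to B3LYP-D3(BJ)/def2-TZVP//B3LYP-D3(BJ)/def2-SVP, in electronic energy in the gas phase, lowers the barrier, counted from the reactant at its lowest located minimum, by 1.5 kcal/mol. Two further changes remain: going from B3LYP-D3(BJ)/def2-SVP to M06-2X/6-31G(d)//B3LYP-D3(BJ)/def2-SVP, in electronic energy in the gas phase, raises the barrier, counted from the reactant at its lowest located minimum, by 2.2 kcal/mol, and going from B3LYP-D3(BJ)/def2-SVP to PBE0-D3(BJ)/def2-TZVP//B3LYP-D3(BJ)/def2-SVP, in electronic energy in the gas phase, raises the barrier, counted from the reactant at its lowest located minimum, by 2.9 kcal/mol.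

And what of a medium around the molecule? Four continuum treatments can be asked. For the first solvent, going from the gas phase to a conductor-like polarizable continuum model of toluene at B3LYP-D3(BJ)/def2-SVP, in electronic energy, raises the barrier, counted from the reactant at its lowest located minimum, by 1.3 kcal/mol, and going from the gas phase to the SMD (solvation model based on density) continuum model of toluene at B3LYP-D3(BJ)/def2-SVP, in electronic energy, raises the barrier, counted from the reactant at its lowest located minimum, by 1.9 kcal/mol. For the second solvent, going from the gas phase to a conductor-like polarizable continuum model of acetonitrile at B3LYP-D3(BJ)/def2-SVP, in electronic energy, raises the barrier, counted from the reactant at its lowest located minimum, by 2.3 kcal/mol, and going from the gas phase to the SMD (solvation model based on density) continuum model of acetonitrile at B3LYP-D3(BJ)/def2-SVP, in electronic energy, raises the barrier, counted from the reactant at its lowest located minimum, by 3.3 kcal/mol.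

Where does the step lead? The path ends with a reaction energy of -34.9 kcal/mol in electronic energy between the minima at the two ends of the path at ωB97M-V/def2-TZVP//B3LYP-D3(BJ)/def2-SVP in the gas phase. Another figure is a reaction energy of -29.0 kcal/mol in electronic energy between the minima at the two ends of the path at B3LYP-D3(BJ)/def2-SVP in the gas phase. A third is a reaction energy of -33.2 kcal/mol in electronic energy between the separate, relaxed molecules of the two sides at ωB97M-V/def2-TZVP//B3LYP-D3(BJ)/def2-SVP in the gas phase. The blind forecast of -46.0 kcal/mol for the reaction energy in electronic energy between the separate, relaxed molecules of the two sides at ωB97M-V/def2-TZVP//B3LYP-D3(BJ)/def2-SVP in the gas phase came out 12.8 kcal/mol too low.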